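Start with what sits on the reacting atoms. The azide `N#CC[N:3]=[N+:1]=[N-:9]` carries a cyanomethyl group on N3, while N9 is the bare terminal nitrogen and N1 lies between them. The alkene `CS(=O)(=O)/[CH:7]=[CH:8]/C` has the methylsulfonyl group on C7 and a methyl group on C8, on opposite sides of the double bond. In the step, N3-C8 forms and N9-C7 forms, so a five-membered ring closes, giving `CS(=O)(=O)[C@H:7]1[N:9]=[N:1][N:3](CC#N)[C@@H:8]1C`.

The forecaster reasoned that the sulfonyl group should make the alkene a willing partner for the azide. It thought that the cyanomethyl group on N3 would take some reactivity away from the azide. The methyl group on C8 was expected to work against the sulfonyl group as well. The forecaster judged that azides should add sluggishly to alkenes of this kind, so a middling climb was expected. For the energy of the overall change, the forecaster argued that trading two pi bonds for two sigma bonds should release energy, and it expected the gain to stay limited because the ring formed would lack special stabilisation.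

Now to the energies, and to their convention: the level is ωB97M-V/def2-TZVP//B3LYP-D3(BJ)/def2-SVP in the gas phase and the energies are given in electronic energy, unless something else is named; a barrier is counted from the separated molecules. For this saddle point the calculation finds a barrier in electronic energy above the separated molecules at ωB97M-V/def2-TZVP//B3LYP-D3(BJ)/def2-SVP in the gas phase that comes to 16.5 kcal/mol. On the height of the climb, the blind forecast of 20.0 kcal/mol for the barrier in electronic energy above the separated molecules at ωB97M-V/def2-TZVP//B3LYP-D3(BJ)/def2-SVP in the gas phase was 3.5 kcal/mol too high. The blind forecast of -30.0 kcal/mol for the reaction energy in electronic energy between the separate, relaxed molecules of the two sides at ωB97M-V/def2-TZVP//B3LYP-D3(BJ)/def2-SVP in the gas phase was 3.0 kcal/mol too high.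

That bare electronic figure is only one way of quoting the same saddle point. Taking the vibrational ground level into account, going from electronic energy to electronic energy with zero-point energy at B3LYP-D3(BJ)/def2-SVP in the gas phase raises the barrier, counted from the separated molecules, by 1.2 kcal/mol. With the thermal terms included, going from electronic energy to enthalpy at B3LYP-D3(BJ)/def2-SVP in the gas phase moves the barrier, counted from the separated molecules, by 0.7 kcal/mol, which counts as about the same. The free energy is a different matter: going from electronic energy to free energy (harmonic, 1 atm) at B3LYP-D3(BJ)/def2-SVP in the gas phase raises the barrier, counted from the separated molecules, by 14.5 kcal/mol. When the softest vibrations are handled after Grimme, the result is a barrier in free energy (low modes after Grimme, 1 atm) above the separated molecules at ωB97M-V/def2-TZVP//B3LYP-D3(BJ)/def2-SVP in the gas phase that comes to 31.7 kcal/mol.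

The standard state of a free energy for dissolved species is a fixed reference concentration for every species, in place of the fixed reference pressure used for a gas. Quoted on that concentration basis, the same saddle point has a barrier in free energy (low modes after Grimme, 1 M) above the separated molecules at ωB97M-V/def2-TZVP//B3LYP-D3(BJ)/def2-SVP in the gas phase that comes to 29.8 kcal/mol.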